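Which bonds change in the step `CC(=O)[CH:6]=[N+:7]=[N-:2].COC[C:5](C)=[S:9]>>COC[C@@:5]1(C)[N:2]=[N:7][C@@H:6](C(C)=O)[S:9]1`, and what barrier does the calculation find for it?

C6 of the diazo compound carries one hydrogen and an acetyl group; its neighbour N7 bears a formal positive charge, and N2, at the end of the chain, bears a formal negative charge. C5 of the thiocarbonyl compound carries a methyl group and a methoxymethyl group and is doubly bonded to S9. The step drawn here, read from left to right, is a 1,3-dipolar cycloaddition of a diazo compound to a thiocarbonyl group.

Two bonds form: C6-S9 joins the diazo carbon to the sulfur, and N2-C5 joins the terminal nitrogen to the thiocarbonyl carbon. C6-N7 drops to a single bond, and S9-C5 drops to a single bond. The product is a five-membered ring of S9, C6, N7, N2 and C5, and it bears no formal charges. C5 and C6 are both stereocentres in the product as drawn, and C5 carries no hydrogen. At the saddle point the reacting atoms form a ring of five atoms, and the acetyl group is s-trans: its oxygen lies on the side of its bond to C6 away from C6-N7.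

As its zero a barrier has the separated molecules; nothing was optimised in a solvent model: the gas-phase geometries are kept, and the energy in such a model is computed on them as they are; the level is B3LYP-D3(BJ)/def2-SVP throughout, and the kind of energy is electronic. This step's barrier stands at 2.4 kcal/mol in the gas phase and at 3.8 kcal/mol in a conductor-like polarizable continuum model of toluene: the change of medium shifts the barrier by +1.4 kcal/mol. Looking at all 46 counted steps of this class, the shifts centre on a median of +0.9 kcal/mol, with eight of ten inside +0.4 kcal/mol to +1.4 kcal/mol; this step belongs to those counted and lies at the upper edge of that span. If a further step of this class is in question, to get the barrier in the conductor-like model of toluene, add 0.9 kcal/mol to the one in the gas phase, the margin being 0.5 kcal/mol, the farthest that the span runs from its median; what the margin covers is the shift's spread among the counted steps, not a model's error; the margin of this class is larger than half of its median shift (0.5 kcal/mol against 0.9 kcal/mol): in eight of ten counted steps the barrier shifts the same way, by +0.4 kcal/mol at one end and +1.4 kcal/mol at the other. On the present step 2.4 kcal/mol plus 0.9 kcal/mol comes out at 3.3 kcal/mol; the calculation in the conductor-like model of toluene gives 3.8 kcal/mol, a distance of 0.5 kcal/mol, inside the margin; with nothing added the gap would be 1.4 kcal/mol.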